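`C[O:2][CH2:4][C:1](N)(O)[OH:3]`

The bonds to be made and broken are labelled on the atoms C1, O2, O3 and C4 of `C[O:2][CH2:4][C:1](N)(O)[OH:3]>>C[O:2][C:1](N)(O)[CH2:4][OH:3]`. The bonds that change in this step: two carbon-oxygen bonds form and two carbon-oxygen bonds break; the members of its class, steps that start from one molecule, drawn from two public data sets and recomputed here, share this pattern. The class takes in which changing bonds share an atom and leaves out all else in a structure; in size the members go up to 9 non-hydrogen atoms.

C1-O2 forms and C4-O3 forms; C1-O3 breaks and C4-O2 breaks. Each of these four bonds joins one of the two carbons to one of the two oxygens. The reactant `C[O:2][CH2:4][C:1](N)(O)[OH:3]` is an open-chain molecule. C4 is a methylene carbon with two hydrogens, and its one oxygen is O2, an ether oxygen that carries a methyl group. C1 is bonded to C4 and to three heteroatoms: the nitrogen of an amino group, an unlabelled hydroxyl oxygen, and O3, the other hydroxyl oxygen. In the product `C[O:2][C:1](N)(O)[CH2:4][OH:3]`, C1 bears O2 as a methoxy group beside its amino and hydroxyl groups, and C4 is a hydroxymethyl carbon, with its new bond running to O3. At the saddle point the reacting atoms C1, O2, C4 and O3 form a ring of four atoms.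

Gas phase, electronic energies, barriers from the minimum at the reactant end of the path; the geometries come from B3LYP-D3(BJ)/def2-SVP. 80.9 kcal/mol at B3LYP/def2-SVP, 80.8 kcal/mol at B3LYP-D3(BJ)/def2-SVP: this step's barrier moves by -0.1 kcal/mol between the two. That move has a median of -0.3 kcal/mol in its class (127 steps computed alike) and runs from -0.6 kcal/mol to 0.0 kcal/mol in eight of ten: this step lies inside that span. The class's median move is small, -0.3 kcal/mol, so it is the allowance that counts; take the barrier at B3LYP/def2-SVP of a next step computed alike and add the median of its class; the barrier at B3LYP-D3(BJ)/def2-SVP should lie within 0.3 kcal/mol of that: it held in eight of ten or more of these steps. If nothing is added, this step's barrier at B3LYP/def2-SVP is 0.1 kcal/mol off the one at B3LYP-D3(BJ)/def2-SVP; the sum with the median, 80.6 kcal/mol, is 0.2 kcal/mol off, within the allowance; on this step the median added makes the miss larger, not smaller. The 127 steps counted include this step.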